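The reaction as drawn is `CCC[NH2+:4][C@@:8](OCC(F)(F)F)(/C(C)=C/c1cc(Cn2ccnc2)n(C)c1)[O-:3].c1cc[nH:7][c:5](=[O:1])c1>>CCC[NH:4][C@@:8](OCC(F)(F)F)(/C(C)=C/c1cc(Cn2ccnc2)n(C)c1)[OH:3].c1cc[n:7][c:5]([OH:1])c1`. C8 is a tetrahedral carbon with four different groups on it: O3, which carries a formal negative charge; N4, which carries a formal positive charge, a propyl group and two hydrogens, H4 among them; a trifluoroethoxy group; and an alkenyl chain. The other molecule is the pyridone, a six-membered ring. In it N7 bears H7, and C5, the ring neighbour of N7, bears O1. N7 and O1 are joined through C5, so one small molecule holds both a hydrogen to give and an oxygen to receive one.

The drawing shows a proton relay through 2-pyridone that turns a zwitterionic tetrahedral adduct into the neutral one.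

Reading the two sides against each other, O3-H7 and H4-O1 form, while N4-H4 and N7-H7 break. In the product, neither N4 nor O3 carries a formal charge, and the ring has lost the hydrogen on N7 and gained one on O1.

What has to be known? Two hydrogens change partners, so the first thing to ask is where each one sits at the saddle point. Is H7 closer to N7 or to O3? Is H4 closer to N4 or to O1? The transition state shows O3-H7 at 1.15 Å and H4-O1 at 1.44 Å and N4-H4 at 1.12 Å and N7-H7 at 1.34 Å at the transition state.

Bare lengths need a yardstick. The reactant has N4-H4 measuring 1.05 Å at the reactant end of the path and N7-H7 measuring 1.05 Å at the reactant end of the path. The product has O3-H7 measuring 0.99 Å at the product end of the path and H4-O1 measuring 1.00 Å at the product end of the path.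

A second measure can test the same four bonds. One caution on its numbers: the Wiberg bond orders come from GFN2-xTB. For the two new bonds, the saddle point has a bond order of 0.50 for O3-H7 at the transition state and a bond order of 0.22 for H4-O1. At the two nitrogens, it has a bond order of 0.66 for N4-H4 and a bond order of 0.37 for N7-H7.

The hydrogens are attached to a larger framework, and that deserves a check too. O1-C5 is drawn double in the pyridone and drops to a single bond in the product, whereas C8-O3 is drawn single on both sides. What do these two carbon-oxygen bonds look like at the saddle point? The calculation has a bond order of 1.11 for C8-O3 at the transition state and a bond order of 1.38 for O1-C5.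

The structures cannot supply the remaining question, which is one of energy. For what comes now, the setting, unless another is named: free energy (298 K, 1 atm, low modes after Grimme), OrbMol v2, the gas phase, with a barrier measured from the minimum at the reactant end of the path; at that end the molecules lie together as one complex. The source of geometries and energies is the neural network potential OrbMol v2. How high is the saddle point? The calculation finds a barrier of 1.5 kcal/mol. And what is the balance between the two sides? The step comes out with a -2.3 kcal/mol reaction energy between the minima at the two ends of the path, where the products lie together as one complex. Only one starting conformer was followed. The potential's training target was ωB97M-V/def2-TZVPD, which it reproduces approximately. The energy of the saddle point was lowered by three tenths of a kcal/mol, a correction fitted to DFT on steps of this kind.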